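In the enone `C[C:8](=[O:2])/[CH:3]=[C:7](\[CH3:6])C(C)C`, C7 carries an isopropyl group and the methyl group C6, and a double bond joins C7 to C3, which bears one hydrogen. C3 is bonded to the carbonyl carbon C8, which carries a second methyl group and the oxygen O2. The step as drawn is `CC(C)/[C:7](=[CH:3]/[C:8](C)=[O:2])[CH3:6]>>CC(C)[C:7](/[CH:3]=[C:8](/C)[OH:2])=[CH2:6]`. The step drawn here, read from left to right, is a [1,5] sigmatropic shift of hydrogen from a methyl group, cis to the carbonyl group, to the oxygen of an enone or enal, giving a dienol. C6 bears three hydrogens, and H6 is the one that reacts. The H6-C6 bond breaks and the H6-O2 bond forms. In the same step, C6-C7 rises to a double bond, C7-C3 drops to a single bond, C3-C8 rises to a double bond, and C8-O2 drops to a single bond. The dienol `[CH2:6]=[C:7](/[CH:3]=[C:8](/C)[OH:2])C(C)C` has a terminal methylene group at C6 and a hydroxyl group at C8. In the steps of this class one molecule passes through the saddle point; either barrier is a height above the reactant at its lowest located minimum; energies, harmonic frequencies and geometries are from B3LYP-D3(BJ)/def2-SVP, gas phase. The zero-point energy is the vibrational energy left at absolute zero; the saddle point's share less the starting point's is added to the electronic barrier. A correction of -2.7 kcal/mol leads from this step's barrier of 27.4 kcal/mol in electronic energy to 24.7 kcal/mol with zero-point energy. 225 steps counted for the class: a median correction of -2.6 kcal/mol, four in five between -2.8 kcal/mol and -2.5 kcal/mol; this step's correction lies inside that range. To estimate a further step of this class, take 2.6 kcal/mol off its electronic barrier and expect to be within 0.2 kcal/mol, as for at least four in five counted steps. What the median correction gives here, 24.8 kcal/mol, misses the computed 24.7 kcal/mol by 0.1 kcal/mol: inside the margin.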